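In `O=[C:9]=[C:8](F)F.[CH:6]#[CH:2]>>O=[C:9]1[C:8](F)(F)[CH:2]=[CH:6]1`, you have two bonds to make, C8-C2 and C9-C6, and none to break outright. As drawn, from left to right, this step is a [2+2] cycloaddition of a ketene with an alkyne to a cyclobutenone. What are the two molecules? The ketene has a chain of three atoms, oxygen, C9 and C8, joined by two double bonds, and C8 carries two fluorines. The alkyne has C2 and C6 joined by a triple bond, and each of these carbons bears one hydrogen. And what becomes of the multiple bonds between the reacting atoms? C8-C9 drops to a single bond, while C6-C2 drops to a double bond. What do you have in the product? A ring of four carbons, in which C9 is a carbonyl carbon and C8 stands between C9 and C2. The geometries are those optimised in the gas phase, and a solvent model enters by single-point energies on them; every barrier is taken from the separated molecules; all barriers rest on electronic energies from B3LYP-D3(BJ)/def2-SVP. This step has a barrier of 6.3 kcal/mol in the gas phase and one of 4.6 kcal/mol in a conductor-like polarizable continuum model of acetonitrile; the shift with the change of medium is -1.7 kcal/mol. Among the steps counted for the class, 80 in all, the same change of medium shifts the barrier by -1.7 kcal/mol in the median, and by -3.2 kcal/mol to -0.4 kcal/mol in eight of ten; this step belongs to those counted and lies within that span. With a further step of the class in view, the class's rule gives that step's barrier in the conductor-like model of acetonitrile as the one in the gas phase less 1.7 kcal/mol, the margin being 1.5 kcal/mol (so far does the span reach from its median); such a margin leaves the continuum model's own error aside; with 1.5 kcal/mol of margin on 1.7 kcal/mol, eight cases of ten share the sign of the shift, while its size runs from -3.2 kcal/mol to -0.4 kcal/mol. Put to this step, the rule gives 6.3 kcal/mol less 1.7 kcal/mol, or 4.6 kcal/mol: to the tenth the barrier computed in the conductor-like model of acetonitrile; had nothing been taken off, 1.7 kcal/mol would lie between the two.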